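What does the barrier of this step come to in two kinds of calculation, and what do I allow for on a next step of its kind?

Start from the drawing, where an isocyanate group and a carboxylic acid group sit on the same methylene carbon: `O=[C:3]=[N:9][CH2:2][C:1](=O)O>>O=[C:3]1[N:9]([C:1](=O)O)[CH2:2]1`. A carbon-carbon bond forms, a carbon-nitrogen bond forms, a carbon-carbon bond breaks and a carbon-nitrogen double bond becomes a single bond: this pattern the step shares with the other members of its class, steps that start from one molecule, all from a public data set, all recomputed alike. For the class it counts which bonds change and which of them share an atom, nothing else in the molecule; no member has more than 10 non-hydrogen atoms.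

In the reactant, C3 is the central carbon of the isocyanate group, doubly bonded to its oxygen and to N9. N9 has a single bond to C2, a methylene carbon with two hydrogens. C2 is also bonded to C1, the carbon of the carboxylic acid group, which carries a carbonyl oxygen and a hydroxyl group. The acid carbon changes partner: C2-C1 breaks and C1-N9 forms. The methylene carbon takes up the isocyanate carbon: the new bond C2-C3 closes a ring, and N9-C3 drops to a single bond. At the saddle point the reacting atoms C1, C2, C3 and N9 form a ring of four atoms. The product, a lactam, holds a three-membered ring of N9, C2 and C3, with the carboxylic acid group now on N9 through C1.

Both barriers are electronic energies in the gas phase, counted from the minimum at the reactant end of the path, on geometries from B3LYP-D3(BJ)/def2-SVP. +0.3 kcal/mol: by so much this step's barrier moves from M06-2X/def2-TZVP, 91.8 kcal/mol, to ωB97M-V/def2-TZVP, 92.1 kcal/mol. For that change the class's median is +0.7 kcal/mol over 101 steps computed alike; eight of ten lie between -1.2 kcal/mol and +2.2 kcal/mol; this step lies inside that span. Here the allowance outweighs the class's median move, +0.7 kcal/mol; what carries over to a next step computed alike is the barrier at M06-2X/def2-TZVP plus the class's median, with an allowance of 1.9 kcal/mol, as an estimate of the barrier at ωB97M-V/def2-TZVP: in the class itself that held for eight of ten or more of the steps. Left as it stands, this step's 91.8 kcal/mol at M06-2X/def2-TZVP lies 0.3 kcal/mol from its barrier at ωB97M-V/def2-TZVP; with the median added the sum reads 92.5 kcal/mol and misses by 0.4 kcal/mol: within the allowance; for this one step adding the median widens the miss. The 101 steps counted include this step.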